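Notes on this pair, structures first. The cyclopropyl member is drawn as `C[C:9]#[N+:7][CH2-:4].C[C:5](C)=[CH:1]C1CC1>>C[C:9]1=[N:7][CH2:4][C:5](C)(C)[C@@H:1]1C1CC1`. C5 carries two methyl groups, and C1 carries one hydrogen plus the cyclopropyl ring. The cyanomethyl member is `C[C:9]#[N+:7][CH2-:4].C[C:5](C)=[CH:1]CC#N>>C[C:9]1=[N:7][CH2:4][C:5](C)(C)[C@H:1]1CC#N`: the two methyl groups stay on C5, and C1 now carries one hydrogen plus a methylene that leads on to a cyano group. Both reactions share the partner `[CH2-:4][N+:7]#[C:9]C`, with C4 at its open end, then N7, then C9, which bears a methyl group. The one change sits directly on C1, an atom that gains a bond. Two bonds form in each reaction: C9-C1 and C4-C5. C1-C5 drops to a single bond, and N7-C9 drops from a triple to a double bond. Each product holds a five-membered ring.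

The forecaster reasoned that the alkene would accept density from the dipole through its empty orbital. It reasoned that the cyano group would withdraw density through the methylene and lower that accepting level. The forecaster expected the cyclopropyl ring to donate density to the alkene and raise its frontier levels. The forecaster judged both effects to be mild. The forecaster expected the cyanomethyl member to have the lower barrier and guessed the size of the gap.

For the energies: unless something else is named, an energy here is an electronic energy at ωB97M-V/def2-TZVP on geometries from B3LYP-D3(BJ)/def2-SVP in the gas phase and a barrier is counted from the separated molecules. The blind forecast that the cyanomethyl member would have the lower barrier holds: the barrier in electronic energy above the separated molecules at ωB97M-V/def2-TZVP//B3LYP-D3(BJ)/def2-SVP in the gas phase for the cyclopropyl member, 10.6 kcal/mol, is higher than that for the cyanomethyl member, 7.1 kcal/mol. On the size of the separation, the blind forecast of 2.0 kcal/mol for the gap by which the cyanomethyl member would lie below the other, both barriers taken in electronic energy above the separated molecules at ωB97M-V/def2-TZVP//B3LYP-D3(BJ)/def2-SVP in the gas phase, came out 1.5 kcal/mol too small, which counts as a hit. Setting one member against the other in the calculation, the barrier in electronic energy above the separated molecules at ωB97M-V/def2-TZVP//B3LYP-D3(BJ)/def2-SVP in the gas phase of the cyclopropyl member lies 3.5 kcal/mol above that of the cyanomethyl member. For a second look at the same pair, the barrier in electronic energy above the separated molecules at B3LYP-D3(BJ)/def2-SVP in the gas phase for the cyclopropyl member, 7.6 kcal/mol, is higher than that for the cyanomethyl member, 3.8 kcal/mol.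

Now the two saddle points. The bond orders are of Wiberg's kind, in the IAO basis, at B3LYP-D3(BJ)/def2-SVP. The varied group stands on C1, and C9-C1 is the bond to open with. The optimised structures have 2.41 Å for C9-C1 and 2.50 Å for C4-C5 at the transition state of the cyclopropyl member, beside 2.44 Å for C9-C1 and 2.44 Å for C4-C5 at the transition state of the cyanomethyl member. The two members are about the same in the C9-C1 distance, the share of its change in bond order that C9-C1 has made and the share of its change in bond order that C4-C5 has made, all at the transition state. Next comes C4-C5, the bond at the carbon with the two methyl groups. C4-C5 at the transition state of the cyanomethyl member, 2.44 Å, is shorter than that bond at the transition state of the cyclopropyl member, 2.50 Å. Taking each member on its own, at the transition state of the cyclopropyl member, C4-C5 and C9-C1 are about equally far along. Then the other member: C4-C5 and C9-C1 are about equally far along at the transition state of the cyanomethyl member. As for the place on the path, the transition state is early in both members. Where the step ends, the reaction energy in electronic energy between the separate, relaxed molecules of the two sides at ωB97M-V/def2-TZVP//B3LYP-D3(BJ)/def2-SVP in the gas phase for the cyanomethyl member, -77.3 kcal/mol, and that for the cyclopropyl member, -76.8 kcal/mol, are about the same.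

Does the C4-C5 distance at the transition state go along with the barrier here?

In this pair the lower barrier in electronic energy above the separated molecules at ωB97M-V/def2-TZVP//B3LYP-D3(BJ)/def2-SVP in the gas phase goes with the shorter C4-C5 distance at the transition state.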